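`C[C:6](=[CH2:2])[CH-:8][N+:4](c1cccc([N+](=O)[O-])c1)=[CH2:7]`

What has to be known about the atoms themselves, ahead of any number? C6 carries a methyl group and a double bond to the methylene carbon C2. Its third neighbour, C8, bears one hydrogen and the formal negative charge. C8 is bonded to N4, which bears the formal positive charge, a phenyl ring with a nitro group in the meta position, and a double bond to the methylene carbon C7. The step as drawn is `C[C:6](=[CH2:2])[CH-:8][N+:4](c1cccc([N+](=O)[O-])c1)=[CH2:7]>>C[C:6]1=[CH:8][N:4](c2cccc([N+](=O)[O-])c2)[CH2:7][CH2:2]1`. The step drawn here, read from left to right, is a 1,5-electrocyclisation of a C-vinyl azomethine ylide.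

Reading the two sides against each other settles what the drawing can settle. C7-C2 is the new bond. C8-C6 rises to a double bond, while N4-C7 and C6-C2 each drop to a single bond. Both formal charges are gone in the product, which holds a five-membered ring.

The drawing leaves the energies open. How high is the barrier? From which point is it counted? And does the figure stay put when other levels are applied to the same geometries?

A barrier needs its terms fixed at the outset. Throughout, energies are given in electronic energy at ωB97M-V/def2-TZVP//B3LYP-D3(BJ)/def2-SVP in the gas phase, unless something else is named, and a barrier is counted from the reactant at its lowest located minimum. For the step, the calculation finds a barrier in electronic energy above the reactant at its lowest located minimum at ωB97M-V/def2-TZVP//B3LYP-D3(BJ)/def2-SVP in the gas phase that comes to 7.8 kcal/mol.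

What does the count give from the minimum at the reactant end of the path, a starting point of its own? The calculation has a barrier in electronic energy above the minimum at the reactant end of the path at ωB97M-V/def2-TZVP//B3LYP-D3(BJ)/def2-SVP in the gas phase that comes to 7.8 kcal/mol.

Next comes the level of theory: what do other levels make of structures left untouched? With the saddle point and the minima on both sides kept as optimised at B3LYP-D3(BJ)/def2-SVP, the barrier in electronic energy above the reactant at its lowest located minimum in the gas phase comes to 7.6 kcal/mol at B3LYP-D3(BJ)/def2-SVP, 8.7 kcal/mol at B3LYP-D3(BJ)/def2-TZVP, 8.3 kcal/mol at M06-2X/6-311+G(d,p), 8.7 kcal/mol at M06-2X/def2-TZVP and 7.8 kcal/mol at ωB97M-V/def2-TZVP. A careful reader then asks for each shift against the level of the geometries, one at a time. With B3LYP-D3(BJ)/def2-SVP as the reference, B3LYP-D3(BJ)/def2-TZVP//B3LYP-D3(BJ)/def2-SVP gives a barrier, counted from the reactant at its lowest located minimum, that is 1.1 kcal/mol higher, in electronic energy in the gas phase. Next in turn, with B3LYP-D3(BJ)/def2-SVP as the reference, M06-2X/6-311+G(d,p)//B3LYP-D3(BJ)/def2-SVP moves the barrier, counted from the reactant at its lowest located minimum, by no more than 0.7 kcal/mol, which counts as about the same, in electronic energy in the gas phase. And for the third, with B3LYP-D3(BJ)/def2-SVP as the reference, M06-2X/def2-TZVP//B3LYP-D3(BJ)/def2-SVP gives a barrier, counted from the reactant at its lowest located minimum, that is 1.1 kcal/mol higher, in electronic energy in the gas phase.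

Where does the step lead? The step shows a -52.1 kcal/mol reaction energy in electronic energy between the minima at the two ends of the path at ωB97M-V/def2-TZVP//B3LYP-D3(BJ)/def2-SVP in the gas phase. Its path carries a -48.5 kcal/mol reaction energy in electronic energy between the minima at the two ends of the path at B3LYP-D3(BJ)/def2-SVP in the gas phase.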